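A: In `CC(C)(C)[C:6](=[CH2:1])[N-:8][N+:9]#[C:3]C>>CC(C)(C)[C:6]1=[N:8][N:9]=[C:3](C)[CH2:1]1`, C3 carries a methyl group, C6 a tert-butyl group, and C1 is a bare methylene end.

B: And what links those atoms in the reactant?

A: C1 is double-bonded to C6, C6 is singly bonded to N8, N8 is singly bonded to N9, and N9 is triple-bonded to C3. N8 bears the formal negative charge and N9 the formal positive one.

B: What kind of step is this?

A: As drawn, from left to right, this step is a 1,5-electrocyclisation of an N-vinyl nitrile imine.

B: Which bonds have to change in the drawing?

A: C3-C1 forms, and that new bond closes the chain into a ring of five atoms. N8-C6 rises to a double bond. C6-C1 drops to a single bond. C3-N9 drops to a double bond.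

B: N8-N9 is drawn single on both sides. What becomes of it? And how close have the two carbon ends come at the transition state?

A: Take the distance. The optimised saddle point shows a C3-C1 distance of 2.39 Å at the transition state. The closed ring has a C3-C1 distance of 1.50 Å at the product end of the path.

B: How far has each bond travelled at that point?

A: Bond orders are Wiberg bond orders in the IAO basis and charges are IAO charges, at B3LYP-D3(BJ)/def2-SVP. C3-C1 has made 27% of its change in bond order at the transition state. Around the forming ring, the calculation finds C3-C1 with a bond order of 0.33, N8-C6 with a bond order of 1.32 and C6-C1 with a bond order of 1.53. The nitrogen side of the ring shows C3-N9 with a bond order of 2.05 and N8-N9 with a bond order of 1.33.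

B: Where does that place the saddle point between reactant and product, and does the path break into parts?

A: The transition state is early, and along the path the bonds change in one stage.

B: What happens to the charges on the two carbon ends as they approach each other?

A: C3 has 0.00 e on C3 at the reactant end of the path and 0.07 e on C3 at the transition state. C1 has -0.39 e on C1 at the reactant end of the path and -0.39 e on C1 at the transition state.

B: How high is the climb to the saddle point?

A: The level is ωB97M-V/def2-TZVP//B3LYP-D3(BJ)/def2-SVP in the gas phase and the energies are given in electronic energy, unless something else is named; a barrier is counted from the minimum at the reactant end of the path. The climb comes out as a barrier in electronic energy above the minimum at the reactant end of the path at ωB97M-V/def2-TZVP//B3LYP-D3(BJ)/def2-SVP in the gas phase that comes to 14.7 kcal/mol.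

B: And where does the step end once the ring has closed?

A: It ends with a reaction energy of -51.4 kcal/mol in electronic energy between the minima at the two ends of the path at ωB97M-V/def2-TZVP//B3LYP-D3(BJ)/def2-SVP in the gas phase.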